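`CO[C:9]1=[C:4](c2ncco2)[CH2:2][N:3]=[N:7][CH2:8]1>>CO[C:9]([C:4](c1ncco1)=[CH2:2])=[CH2:8].[N:3]#[N:7]`

`CO[C:9]1=[C:4](c2ccccn2)[CH2:2][N:3]=[N:7][CH2:8]1>>CO[C:9]([C:4](c1ccccn1)=[CH2:2])=[CH2:8].[N:3]#[N:7]`

Taken from left to right as drawn, each of the two reactions is a retro-Diels-Alder loss of dinitrogen from a 3,6-dihydropyridazine to a diene.

The single change between the two structures is the group on C4: an oxazol-2-yl ring in the oxazol-2-yl member, a 2-pyridyl ring in the 2-pyridyl member. The left-hand side of each reaction is one molecule, a six-membered ring with two adjacent nitrogen atoms and a methoxy group. The right-hand side is two molecules, an open-chain diene and dinitrogen. The bonds that differ between the two sides are the same in both members. C2-N3 and C8-N7 are lost. N3 and N7 are doubly bonded on the left and triply bonded on the right. C2-C4 and C9-C8 are single bonds on the left and double bonds on the right, while C4-C9 is a double bond on the left and a single bond on the right. The changed group sits on C4 on both sides, an atom whose own bonds change, and is bound there through the ring carbon next to its ring nitrogen. On the left, C2, one end of the lost C2-N3 bond, is bonded to C4. C8, one end of the lost C8-N7 bond, is bonded to C9, the other ring neighbour of C4. On the right, C4 is an inner carbon of the diene, bonded to C9 and to the methylene end C2.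

Which member has the lower, that is the more negative, reaction energy is said only for differences above 1.0 kcal/mol; the reaction energies compared are electronic ones, from the single level B3LYP-D3(BJ)/def2-SVP; the structures of reactants and products were optimised once, in the gas phase, and both media use them; for both members the reaction energy is taken between the separate, relaxed molecules of the two sides, right-hand side less left-hand side.

In the gas phase the reaction energy of the oxazol-2-yl member is -32.0 kcal/mol and that of the 2-pyridyl member -30.1 kcal/mol, so that the oxazol-2-yl member lies 1.9 kcal/mol lower.

In a conductor-like polarizable continuum model of acetonitrile the oxazol-2-yl member shows a reaction energy of -29.0 kcal/mol, the 2-pyridyl member one of -26.6 kcal/mol; the difference comes to 2.4 kcal/mol, and the lower value belongs to the oxazol-2-yl member.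

The 2-pyridyl member's reaction energy less the oxazol-2-yl member's equals the energy of an exchange on paper, in which the 2-pyridyl member's reaction runs forwards and the oxazol-2-yl member's backwards.

Between the gas phase and the conductor-like model of acetonitrile the shifts in reaction energy are +3.0 kcal/mol for the oxazol-2-yl member, +3.5 kcal/mol for the 2-pyridyl member: the difference goes from +1.9 kcal/mol to +2.4 kcal/mol, a change of 0.5 kcal/mol.

Within the class (315 counted pairs from 253 reactions), by size, reaction energies shift by 3.2 kcal/mol in the median and differences change by 0.4 kcal/mol; eight in ten differences change by no more than 0.8 kcal/mol; for the 240 pairs that can be ranked in the gas phase, the ranking in the conductor-like model of acetonitrile is the same in 221, reversed in 1 and too close to call in 18; the pairs counted for the class include this pair.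

Looking ahead to the next pair of this class, the difference in the gas phase is kept as the estimate in the conductor-like model of acetonitrile, with 0.8 kcal/mol either way covering eight cases out of ten; the ranking is kept in 221 of 240 ranked pairs; a difference changes by 0.4 kcal/mol in the median, a reaction energy on its own shifts by 3.2 kcal/mol: at least twice as much; the counts compare one setting with the other and give no verdict on the continuum model.

For this pair the rule is off by 0.5 kcal/mol, a miss within the 0.8 kcal/mol that covers eight pairs in ten; and the oxazol-2-yl member keeps the lower reaction energy from the gas phase to the conductor-like model of acetonitrile.

How often such an estimate holds was counted on some computed cases of the class; for further cases it may hold less often.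

B3LYP-D3(BJ)/def2-SVP puts the gas-phase reaction energies too high: on the same geometries ωB97M-V/def2-TZVP gives -38.1 kcal/mol for the oxazol-2-yl member and -38.1 kcal/mol for the 2-pyridyl member. By those values the two reaction energies are too close to rank. In acetonitrile, by the same solvent shifts as above, they become -35.1 kcal/mol for the oxazol-2-yl member and -34.6 kcal/mol for the 2-pyridyl member, so there the two reaction energies are too close to rank.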